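`N#C[C:6](C#N)=[CH:1][CH2:3][N:7]=[N+:5]=[N-:2]>>N#C[C:6](C#N)([CH:1]=[CH2:3])[N:2]=[N+:5]=[N-:7]`

`C1COC([C:6](C2OCCO2)=[CH:1][CH2:3][N:7]=[N+:5]=[N-:2])O1>>C1COC([C:6](C2OCCO2)([N:2]=[N+:5]=[N-:7])[CH:1]=[CH2:3])O1`

Each of the two reactions drawn here, read from left to right, is a [3,3]-sigmatropic shift of an allylic azide (Winstein rearrangement).

Both reactions share one reacting chain. In each reactant an allyl unit runs from the substituted alkene carbon C6 through the alkene carbon C1, which carries one hydrogen, to the methylene carbon C3. C3 carries the azide through N7, and the azide continues through the central nitrogen N5 to the terminal nitrogen N2. The drawn changes are the same in both members: the new bond N2-C6 forms and the N7-C3 bond breaks. In the same step, C1-C6 drops to a single bond and C3-C1 rises to a double bond. The chain of three nitrogens stays intact with N5 at its centre, and N7 becomes its unattached terminal atom.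

The members differ in the pair of identical groups on C6, an atom that gains a bond. The cyano member carries two cyano groups there, and the 1,3-dioxolan-2-yl member carries two 1,3-dioxolan-2-yl groups. A cyano group is attached through its carbon. The 1,3-dioxolan-2-yl group is a five-membered ring of three carbons and two oxygens. Its point of attachment is the ring carbon between the two oxygens. In each product, C6 bears its pair of groups, the azide through N2, and a vinyl group made up of C1 and the terminal methylene carbon C3.

The geometries come from B3LYP-D3(BJ)/def2-SVP for both kinds of energy, the harmonic frequencies from the same level; gaps of 1.0 kcal/mol or less are left uncalled; the level B3LYP-D3(BJ)/def2-SVP and the gas phase apply to every barrier here; either member's barrier starts from the reactant at its lowest located minimum; the free energies are for 298.15 K, each molecule taken as an ideal gas at 1 atm.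

In electronic energy one finds a barrier of 32.3 kcal/mol for the cyano member and of 24.6 kcal/mol for the 1,3-dioxolan-2-yl member; the gap is 7.7 kcal/mol, and the lower barrier is the 1,3-dioxolan-2-yl member's.

The cyano member's barrier stands at 32.3 kcal/mol and the 1,3-dioxolan-2-yl member's at 24.7 kcal/mol in free energy: the two lie 7.6 kcal/mol apart, and the 1,3-dioxolan-2-yl member has the lower barrier.

From electronic energy to free energy the cyano member's barrier moves by 0.0 kcal/mol and the 1,3-dioxolan-2-yl member's by +0.1 kcal/mol; with its sign, as the 1,3-dioxolan-2-yl member's barrier less the cyano member's, the gap reads -7.7 kcal/mol and then -7.6 kcal/mol: a move of 0.1 kcal/mol.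

Over 107 counted pairs, made of 83 reactions of this class, the same change of the kind of energy moves a barrier by 0.1 kcal/mol in the median and a pair's gap by 0.3 kcal/mol, sizes without sign; eight of ten gaps move by 0.6 kcal/mol or less; among the 93 pairs with a called gap in electronic energy the order is the same in free energy for 88, the other way round for none and too close to call for 5; the count takes in this pair too.

As for a further pair of this class, take the gap in electronic energy as the estimate of the gap in free energy, usually to within 0.6 kcal/mol; the barriers themselves move no further in this class: 0.1 kcal/mol in the median against 0.3 kcal/mol; none of these numbers says how accurate the harmonic treatment is.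

Worked on this pair: a move of 0.1 kcal/mol, within the allowance of 0.6 kcal/mol; the order of the two holds, with the 1,3-dioxolan-2-yl member the lower in electronic energy as in free energy.

How often such an estimate holds was counted on some computed cases of the class; for further cases it may hold less often.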